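Let us begin with the bonds you have to make and break in this step: `Cl[C:5]#[N+:6][O-:7].CC[C:4](C(=O)OC)=[CH2:1]>>CC[C@:4]1(C(=O)OC)[C:5](Cl)=[N:6][O:7][CH2:1]1`. The step drawn here, read from left to right, is a 1,3-dipolar cycloaddition of a nitrile oxide to an alkene.

You make two new bonds, C5-C4 and O7-C1. And what is lost? C4-C1 drops to a single bond, and C5-N6, a triple bond on the left, is a double bond on the right. Now look at the molecules themselves. What does the nitrile oxide carry? A chlorine atom sits on C5, N6 has a formal positive charge, and O7, single-bonded to N6, has a formal negative charge. What about the alkene? Its C1 is a methylene end with two hydrogens, and its C4 carries an ethyl group and a methyl ester group, joined through the carbonyl carbon of the ester. What do you find on the right? You find one neutral molecule with a five-membered ring, which runs C4, C5, N6, O7, C1 and back to C4. The formal charges are gone. C4 has four carbon neighbours, and it is drawn with one defined configuration.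

All energies are electronic energies in the gas phase; the two levels differ in how the energy is computed, not in the structures: the geometries are those of B3LYP-D3(BJ)/def2-SVP; a reaction energy is the difference between the separate, relaxed molecules of the two sides. At M06-2X/def2-TZVP this step's reaction energy is -52.4 kcal/mol; at ωB97M-V/def2-TZVP it is -56.7 kcal/mol, a shift of -4.3 kcal/mol. Among the 1,539 steps counted for this class, the median shift is -4.3 kcal/mol, with eight of ten between -5.1 kcal/mol and -3.3 kcal/mol; this step, one of those counted, lies inside that span. As to a further step of the class, its reaction energy at M06-2X/def2-TZVP less 4.3 kcal/mol stands for the one at ωB97M-V/def2-TZVP, with a margin of 1.0 kcal/mol, that span's farthest reach from its median; it is the shift's spread that the margin measures: how near either level comes to the true value is another matter. Worked on this step, -52.4 kcal/mol less 4.3 kcal/mol makes -56.7 kcal/mol: the value at ωB97M-V/def2-TZVP, to the tenth.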